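`CO[C:3]([CH:2]=[CH2:7])=[CH2:9].O=C1C=C(Cl)C(=O)[CH:6]=[CH:4]1`

Two new bonds have to be made here, C7-C4 and C9-C6, in the step `CO[C:3]([CH:2]=[CH2:7])=[CH2:9].O=C1C=C(Cl)C(=O)[CH:6]=[CH:4]1>>CO[C:3]1=[CH:2][CH2:7][C@H:4]2C(=O)C=C(Cl)C(=O)[C@H:6]2[CH2:9]1`. C7-C2, C3-C9 and C4-C6 each drop to a single bond, and C2-C3 rises to a double bond. The step drawn here, read from left to right, is a Diels-Alder reaction. The diene `[CH2:7]=[CH:2][C:3](=[CH2:9])OC` carries its methoxy group on C3, and the partner `O=C1[CH:4]=[CH:6]C(=O)C(Cl)=C1` holds C4 and C6 in a ring with a chlorine and two carbonyl groups. The transition state is endo, and the reacting atoms there form a ring of six atoms.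

What, then, is the barrier of this step? One saddle point can be quoted as several numbers, all of them correct. Which kind of energy is meant, and from which zero does the count start? How far do the quoted numbers spread?

A convention is needed before any energy: barriers are counted from the separated molecules; unless something else is named they are given in electronic energy, in the gas phase, at ωB97M-V/def2-TZVP//B3LYP-D3(BJ)/def2-SVP. On that footing the calculation gives the step a 12.5 kcal/mol barrier in electronic energy above the separated molecules at ωB97M-V/def2-TZVP//B3LYP-D3(BJ)/def2-SVP in the gas phase. Zero-point energy is the next term, and with it the step has a 14.2 kcal/mol barrier in electronic energy with zero-point energy above the separated molecules at ωB97M-V/def2-TZVP//B3LYP-D3(BJ)/def2-SVP in the gas phase. Turning to enthalpy, the computed value is a 13.5 kcal/mol barrier in enthalpy above the separated molecules at ωB97M-V/def2-TZVP//B3LYP-D3(BJ)/def2-SVP in the gas phase. Free energy then gives a 28.4 kcal/mol barrier in free energy (harmonic, 1 atm) above the separated molecules at ωB97M-V/def2-TZVP//B3LYP-D3(BJ)/def2-SVP in the gas phase. With the low modes treated differently, the same quantity becomes a 28.9 kcal/mol barrier in free energy (low modes after Grimme, 1 atm) above the separated molecules at ωB97M-V/def2-TZVP//B3LYP-D3(BJ)/def2-SVP in the gas phase. A free energy for dissolved molecules refers to a standard state of fixed molar concentration, in place of a fixed gas pressure. Referred to that state, the harmonic treatment stands at a 26.5 kcal/mol barrier in free energy (harmonic, 1 M) above the separated molecules at ωB97M-V/def2-TZVP//B3LYP-D3(BJ)/def2-SVP in the gas phase. The other treatment of the low modes gives a 27.0 kcal/mol barrier in free energy (low modes after Grimme, 1 M) above the separated molecules at ωB97M-V/def2-TZVP//B3LYP-D3(BJ)/def2-SVP in the gas phase.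

All of these figures count from the separated molecules. The two partners offer a second zero, the complex that they form. Counted from that complex, the calculation yields an 18.4 kcal/mol barrier in electronic energy above the complex of the two partners at ωB97M-V/def2-TZVP//B3LYP-D3(BJ)/def2-SVP in the gas phase. The free energy from the same zero is a 21.7 kcal/mol barrier in free energy (harmonic, 1 atm) above the complex of the two partners at ωB97M-V/def2-TZVP//B3LYP-D3(BJ)/def2-SVP in the gas phase. How far apart do the two zeros lie? Counted from the complex of the two partners the barrier in electronic energy at B3LYP-D3(BJ)/def2-SVP in the gas phase is 9.2 kcal/mol higher than counted from the separated molecules. Keep basis-set superposition in mind: with a double-zeta basis, partners that sit close use each other's basis functions, so the complex and the saddle point both come out a few kcal/mol too low relative to the separated molecules.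

Where does the step lead? It ends at `CO[C:3]1=[CH:2][CH2:7][C@H:4]2C(=O)C=C(Cl)C(=O)[C@H:6]2[CH2:9]1`, where C7-C4 and C9-C6 stand as new bonds. The step has a -35.6 kcal/mol reaction energy in electronic energy between the minima at the two ends of the path at ωB97M-V/def2-TZVP//B3LYP-D3(BJ)/def2-SVP in the gas phase. The path has a -30.8 kcal/mol reaction energy in electronic energy between the minima at the two ends of the path at B3LYP-D3(BJ)/def2-SVP in the gas phase.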